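Take the reaction as drawn: `O=c1ccccc([c:4]1[O-:2])C(=O)/C=C/c1c(cc(cc1)Cl)Cl.C[CH2:3][Br:5]>>c1cccc([c:4]([O:2][CH2:3]C)c1C(/C=C/c1c(cc(cc1)Cl)Cl)=O)=O.[Br-:5]`. The ring of the substrate has seven members. In the substrate, O2 bears the formal negative charge and sits on C4, and the two ring neighbours of C4 are the ring carbonyl carbon and the carbon that carries the side chain. That side chain holds a ketone, an alkene and a benzene ring with two chlorines. In the bromoethane, C3 carries a methyl group and Br5. Two bonds change as drawn: O2-C3 forms and C3-Br5 breaks, and bromide stands apart as an anion among the products.

As drawn, the step is a displacement of halide from an alkyl halide by an aryloxide.

How high is the barrier of this step, when one saddle point can be quoted as several numbers? What does the kind of energy do to the figure, and what does the choice of zero do?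

One convention comes first: gas-phase electronic energy is meant, measured from the isolated molecules, unless said otherwise. The source of both geometries and energies is the neural network potential OrbMol v2. In the calculation, this step has a barrier that comes to 12.2 kcal/mol above the isolated molecules, in electronic energy. The path started from a single initial conformer.

Bare electronic energy is the opening kind, and free energy is the next one treated here. The treatment of low modes after Grimme gives each vibration an entropy between that of a harmonic oscillator and that of a free rotor, the softer the vibration, the closer to the rotor, while zero-point energy and enthalpy stay harmonic. Computed with that treatment, the same saddle point shows a barrier that comes to 25.7 kcal/mol above the separate molecules, in free energy (298 K, 1 atm, low modes after Grimme). In free energy, the barrier from the separate molecules stands 13.5 kcal/mol above its value in electronic energy.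

The count can also begin somewhere else. The two partners form a minimum of their own, and that minimum gives a second zero. The calculation then assigns the step a barrier that comes to 24.0 kcal/mol above the complex of both partners, in electronic energy. Counting from the partners' complex instead of the separate molecules adds 11.8 kcal/mol to the electronic barrier. The free-energy figure on that zero is a barrier that comes to 24.6 kcal/mol above the complex of both partners, in free energy. The potential was built to copy ωB97M-V with def2-TZVPD.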